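Which bonds have to be made and broken in `C[N+:6](=[CH2:2])[C-:5](C(F)(F)F)[C:1](C(F)(F)F)=[O:7]>>C[N:6]1[CH2:2][O:7][C:1](C(F)(F)F)=[C:5]1C(F)(F)F`, and what barrier does the calculation give for that step? The step drawn here, read from left to right, is a ring closure of an acyl azomethine ylide to a 4-oxazoline. C2-O7 has to be made, and no bond has to be broken outright. N6-C2 drops to a single bond and C1-O7 drops to a single bond. C5-C1 rises to a double bond. In the reactant, N6 carries the formal positive charge, a methyl group and a double bond to the methylene end C2. C5 is bonded to N6 and carries the formal negative charge and a trifluoromethyl group. C1 is bonded to C5 and carries a second trifluoromethyl group and a double bond to the carbonyl oxygen O7. The open chain thus runs C2, N6, C5, C1, O7, and its two ends are the atoms that join. In the product `C[N:6]1[CH2:2][O:7][C:1](C(F)(F)F)=[C:5]1C(F)(F)F`, the new ring has five members, and the formal charges of the reactant are gone. O7 now bears C1 and C2, C2 is a ring methylene between N6 and O7, and each carbon of the ring double bond C5-C1 bears a trifluoromethyl group. Gas phase, electronic energies, barriers from the reactant at its lowest located minimum; the geometries come from B3LYP-D3(BJ)/def2-SVP. The barrier of this step: 5.9 kcal/mol at B3LYP-D3(BJ)/def2-SVP; 4.8 kcal/mol at B3LYP-D3(BJ)/def2-TZVP; the move, -1.1 kcal/mol. The 55 steps of its class computed alike show -0.4 kcal/mol in the median for that change, eight of ten between -1.2 kcal/mol and +0.2 kcal/mol: this step lies inside that span. A small median move, -0.4 kcal/mol: the allowance is what to mind; what carries over to a next step computed alike is the barrier at B3LYP-D3(BJ)/def2-SVP plus the class's median, with an allowance of 0.8 kcal/mol, as an estimate of the barrier at B3LYP-D3(BJ)/def2-TZVP: in the class itself that held for eight of ten or more of the steps. With no median added, this step's two barriers, 5.9 kcal/mol and 4.8 kcal/mol, are 1.1 kcal/mol apart; adding the median gives 5.5 kcal/mol and leaves 0.7 kcal/mol: within the allowance. This step is one of the 55 steps counted.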